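Question: for the step `C[C@@:5]1(c2cccc(C#N)c2)[CH2:8][C:9](=O)[O:6]1>>C[C:5](c1cccc(C#N)c1)=[O:6].O=[C:9]=[CH2:8]`, which bonds change, and how high is the barrier?

Answer: C5 is a quaternary ring carbon. It carries a methyl group and a phenyl ring with a cyano group in the meta position, and its two remaining bonds go to the ring oxygen O6 and the methylene carbon C8. C8 bears two hydrogens besides its ring bonds to C5 and C9. C9 is the carbonyl carbon, holding the exocyclic oxygen and bonded to O6. So the reactant `C[C@@:5]1(c2cccc(C#N)c2)[CH2:8][C:9](=O)[O:6]1` is a lactone in which C5, C8, C9 and O6 make up a four-membered ring, and C5 is its one stereocentre.

The products show where these atoms go. C5 and O6 stand in the ketone `C[C:5](=[O:6])c1cccc(C#N)c1`, with the methyl group and the cyano-bearing ring still on C5. C8 and C9 stand in ketene, `[CH2:8]=[C:9]=O`, with the two hydrogens still on C8 and the exocyclic oxygen still on C9.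

Walking round the ring gives C5, C8, C9, O6 and back to C5, so the ring splits across two opposite sides. C8-C5 breaks and O6-C9 breaks. The other two ring bonds stay, and each rises to a double bond: C8-C9 in ketene and C5-O6 in the ketone. No hydrogen moves, and the cyano group keeps all its bonds. C5 passes from four single bonds to a double bond to O6 and single bonds to the methyl carbon and the ring carbon. C9 ends with two double bonds, one to C8 and one to its oxygen. Two molecules leave the step where one entered it.

Each number in a solvent rests on single points at the gas-phase geometries, in electronic energy at B3LYP-D3(BJ)/def2-SVP, and is set against the gas phase; the barrier is counted from the minimum at the reactant end of the path; up to 0.5 kcal/mol counts as about the same. For this splitting of the ring, the calculation gives a barrier of 47.8 kcal/mol in the gas phase. With the conductor-like model, acetonitrile raises the barrier by 0.3 kcal/mol; toluene raises it by 0.2 kcal/mol: both count as about the same as in the gas phase. With SMD, acetonitrile raises the barrier by 0.7 kcal/mol; toluene raises it by 0.6 kcal/mol. The conductor-like model and SMD lie within 0.5 kcal/mol of each other in the barrier, for each solvent. The charges are IAO charges. The labelled atoms are C5, O6, C8 and C9, the atoms of the lactone ring as drawn: at them C8-C5 breaks, O6-C9 breaks, C8-C9 rises to a double bond and C5-O6 rises to a double bond. The labelled atoms bear 0.17 e more charge, whatever its sign, at the transition state than at the reactant end of the path. Take 100 steps computed alike whose labelled atoms bear over 0.10 e more charge, signs aside, at the transition state: acetonitrile in the conductor-like model lowers the barrier in 62 of them, leaves it about the same in 21 and raises it in 17; this step is among the 21 with about the same barrier; in SMD acetonitrile raises this step's barrier.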